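We begin at the reactant end of the path, with both molecules on the board and every bond in its drawn place. The step in full is `Fc1ccc([N:4]=[N+:2]=[N-:5])cc1.c1ccc([N:1]=[C:8]=[S:7])cc1>>Fc1ccc(-[n:4]2[n:2][n:5][n:1](-c3ccccc3)[c:8]2=[S:7])cc1`. The step drawn here, read from left to right, is a 1,3-dipolar cycloaddition of an organic azide to an isothiocyanate. This way round at the carbon-nitrogen double bond is one of several ways in which these two partners could add: at either double bond of the isothiocyanate group, and either way round at each; calculation alone does not settle which way such partners take in an experiment.

Let us read the left side atom by atom. The azide brings three nitrogens in a row: N4 carries the fluorinated ring, N2 stands in the middle with a formal plus charge, and N5 sits at the end of the chain with a formal minus charge. The fluorine stands para to the azide group on its ring. The isothiocyanate brings a row of nitrogen, carbon and sulfur: N1 carries the plain phenyl ring and is joined by a double bond to C8, and C8 is joined by a double bond to S7.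

Now the right side. The product holds a five-membered ring of four nitrogens and one carbon. Every atom on the left appears on the right. The labels tell us which atoms meet: N4-C8 forms, and N5-N1 forms. So the azide chain closes a ring across N1 and C8, and S7 remains attached to C8, outside the ring. No bond breaks as drawn. The atoms of N4-N2, N2-N5, C8-N1 and S7-C8 stay joined from left to right.

With the drawing read, we fix our terms for the walk along the path. What follows is electronic energy at B3LYP-D3(BJ)/def2-SVP in the gas phase wherever nothing else is named, with each barrier counted from the complex of the two partners. By bond order is meant the Wiberg bond order in the IAO basis, by charge the IAO charge.

Where on the path does the transition state lie? 40% of the stretch of the path in which the bonds change lies before the transition state. How far apart stand N4 and C8 at that place, and N5 and N1? The point at 40% of the stretch of the path in which the bonds change has an electronic energy at B3LYP-D3(BJ)/def2-SVP in the gas phase of 32.0 kcal/mol above the complex of the two partners, with 1.90 Å for N4-C8 (bond order 0.44), 2.18 Å for N5-N1 (0.28).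

How high is the barrier of this step? The climb comes out as a barrier of 32.0 kcal/mol at B3LYP-D3(BJ)/def2-SVP in the gas phase, in electronic energy, above the complex of the two partners. Beside it stands a barrier of 33.9 kcal/mol at ωB97M-V/def2-TZVP//B3LYP-D3(BJ)/def2-SVP in the gas phase, in electronic energy, above the complex of the two partners.

And how far have the two forming bonds come at the transition state? Early or late is judged here by the bond orders: on average the two forming bonds have come 31% of their way at the transition state (early under 40%, late over 60%), which makes it early; the place on the way, in per cent of the stretch, is a second measure. The path has a single stage.

Then we return to the lengths of N4-C8 and N5-N1. The point at 97% of the stretch of the path in which the bonds change has an electronic energy at B3LYP-D3(BJ)/def2-SVP in the gas phase of 5.5 kcal/mol below the complex of the two partners, with 1.42 Å for N4-C8 (bond order 1.09), 1.48 Å for N5-N1 (1.05). From the point at 97% of that stretch the energy has 8.3 kcal/mol yet to fall to the minimum at the product end of the path. The step has a -13.8 kcal/mol reaction energy at B3LYP-D3(BJ)/def2-SVP in the gas phase, in electronic energy, between the minima at the two ends of the path.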